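What has to happen to the bonds in `C[C:5]#[CH:6].C[Si](C)(C)C[S:3][OH:2]>>C[Si](C)(C)C[S@:3]([C:5](C)=[CH2:6])=[O:2]`, and how far does its barrier depend on the way it is calculated?

C6-H2 and C5-S3 have to be made, and O2-H2 has to be broken. The step drawn here, read from left to right, is a syn addition of a sulfenic acid to an alkyne over five centres, giving the vinyl sulfoxide. Start with the two molecules. `[CH:6]#[C:5]C` is propyne, a terminal alkyne with its triple bond between C5 and C6. C5 carries the methyl group and C6 carries one hydrogen. In the sulfenic acid `C[Si](C)(C)C[S:3][OH:2]`, the sulfur S3 has two neighbours: the oxygen O2, which carries H2, and a methylene carbon, which bears a trimethylsilyl group. Both new bonds end on the alkyne carbons: S3 attaches to the methyl-bearing C5, and H2 passes from O2 to the terminal C6. In the vinyl sulfoxide `[CH2:6]=[C:5](C)[S@:3](=[O:2])C[Si](C)(C)C`, C5 bears S3 and the methyl group and is doubly bonded to C6, and C6 is a methylene end with two hydrogens, the former H2 among them. S3 has three neighbours, C5, O2 and the methylene carbon, and is drawn as a stereocentre, with a double bond to O2, which has lost its hydrogen.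

Gas phase, electronic energies, barriers from the separated molecules; the geometries come from B3LYP-D3(BJ)/def2-SVP. -0.8 kcal/mol: by so much this step's barrier moves from M06-2X/def2-TZVP, 13.7 kcal/mol, to ωB97M-V/def2-TZVP, 12.9 kcal/mol. The 338 steps of its class computed alike show -0.6 kcal/mol in the median for that change, eight of ten between -1.1 kcal/mol and -0.3 kcal/mol: this step lies inside that span. The class's median added to the barrier at M06-2X/def2-TZVP estimates the barrier at ωB97M-V/def2-TZVP for a next step computed alike, 0.5 kcal/mol being the allowance: of the steps counted, eight of ten or more bear that out. Left as it stands, this step's 13.7 kcal/mol at M06-2X/def2-TZVP lies 0.8 kcal/mol from its barrier at ωB97M-V/def2-TZVP; the median puts the sum at 13.1 kcal/mol, a distance of 0.2 kcal/mol: within the allowance. The 338 steps counted include this step.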